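Which bonds have to be made and broken in `[CH:3]#[N+:9][S-:4].C[C:1](C)=[CH:7]C1CC1>>C[C:1]1(C)[S:4][N:9]=[CH:3][C@H:7]1C1CC1`?

Two bonds have to be made, C3-C7 and S4-C1, and the drawing shows no bond that breaks outright.

As drawn, from left to right, this step is a 1,3-dipolar cycloaddition of a nitrile sulfide to an alkene.

Start with the three-atom chain `[CH:3]#[N+:9][S-:4]`. C3 carries one hydrogen and is triple-bonded to N9, and S4 stands at the other end, on N9. N9 bears a formal positive charge and S4 a formal negative charge. The partner `C[C:1](C)=[CH:7]C1CC1` has its double bond between C1 and C7. C1 carries two methyl groups, while C7 carries one hydrogen and a cyclopropyl group. The sulfur end of the chain meets the carbon with the two methyl groups, and the end with the hydrogen meets the carbon with the cyclopropyl group. C7-C1 drops to a single bond. C3-N9, triple in the reactant, is a double bond in the product. The product `C[C:1]1(C)[S:4][N:9]=[CH:3][C@H:7]1C1CC1` is a five-membered ring of C1, S4, N9, C3 and C7, with no formal charges, and C7 is drawn as a stereocentre.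

No structure was relaxed in a solvent model: each such model acts on the gas-phase geometries as they are; a barrier is counted from the separated molecules; barriers are told in electronic energy, at B3LYP-D3(BJ)/def2-SVP. For this step the calculation gives a barrier of 6.4 kcal/mol in the gas phase and of 7.6 kcal/mol in a conductor-like polarizable continuum model of toluene; the shift with the change of medium is +1.2 kcal/mol. Taking the 570 counted steps of the class together, this change of medium moves the barrier by +1.4 kcal/mol in the median; +0.9 kcal/mol to +2.3 kcal/mol covers eight of ten steps; this step, itself counted, lies within that span. As for a further step of this class, to get the barrier in the conductor-like model of toluene, add 1.4 kcal/mol to the one in the gas phase, plus or minus 0.9 kcal/mol (so far does the span reach from its median); the margin is on the shift alone, not on how true the continuum model is; more than half of the median shift is margin here (0.9 kcal/mol of 1.4 kcal/mol): the direction carries to a further step, the size much less so. Worked through for this step, 6.4 kcal/mol plus 1.4 kcal/mol equals 7.8 kcal/mol; computed in the conductor-like model of toluene, the barrier is 7.6 kcal/mol; the gap, 0.2 kcal/mol, lies inside the margin; with nothing added the gap would be 1.2 kcal/mol.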